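`FC(F)[C:5]1=[CH:2][C:8](=[O:1])[C:6](=[O:9])[O:4]1>>FC(F)[C:5]([CH:2]=[C:8]=[O:1])=[O:4].[C-:6]#[O+:9]`

`c1coc([C:5]2=[CH:2][C:8](=[O:1])[C:6](=[O:9])[O:4]2)c1>>c1coc([C:5]([CH:2]=[C:8]=[O:1])=[O:4])c1.[C-:6]#[O+:9]`

As drawn, from left to right, either reaction is a loss of carbon monoxide from a furan-2,3-dione to an alpha-oxoketene.

The two structures differ at one position, the group on C5: the difluoromethyl member carries a difluoromethyl group there, the 2-furyl member a 2-furyl group. The difluoromethyl group is one carbon bearing two fluorine atoms and one hydrogen. The 2-furyl group is a five-membered ring with one oxygen atom. Its bond to C5 starts from the ring carbon next to that oxygen. Each reactant's own ring also has five members, four carbon atoms and one oxygen. Going round it from O4, C5 is joined to C2 by a double bond, C8 and C6 are adjacent carbonyl carbons bearing O1 and O9, and C6 is bonded to O4. In both reactions O4-C6 and C6-C8 break, so C6 leaves the ring with O9 as carbon monoxide. O4-C5 rises to a double bond, C8-C2 rises to a double bond, C6-O9 rises to a triple bond, and C2-C5 drops to a single bond. C5 bears the changed group; it forms and breaks no bond itself, and it is the neighbour of O4, which loses C6. The organic product is an open-chain alpha-oxoketene: C5 is a ketone carbon holding O4 and the group, joined through C2 to C8, which bears O1.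

No structure is optimised anew for either level: the geometries are those of B3LYP-D3(BJ)/def2-SVP; every barrier below is an electronic energy in the gas phase; two barriers that lie 1.0 kcal/mol or less apart count as too close to call; the two barriers have one kind of zero: the reactant at its lowest located minimum.

For the difluoromethyl member the barrier at B3LYP-D3(BJ)/def2-SVP is 23.9 kcal/mol, for the 2-furyl member it is 27.3 kcal/mol; between the two lies a gap of 3.4 kcal/mol, the difluoromethyl member being the lower.

At B3LYP-D3(BJ)/def2-TZVP the barrier is 20.4 kcal/mol for the difluoromethyl member and 24.2 kcal/mol for the 2-furyl member; the difluoromethyl member's is the lower by 3.8 kcal/mol.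

The change from B3LYP-D3(BJ)/def2-SVP to B3LYP-D3(BJ)/def2-TZVP moves the difluoromethyl member's barrier by -3.5 kcal/mol and the 2-furyl member's by -3.1 kcal/mol; taken as the 2-furyl member's barrier less the difluoromethyl member's, the gap is +3.4 kcal/mol at B3LYP-D3(BJ)/def2-SVP and +3.8 kcal/mol at B3LYP-D3(BJ)/def2-TZVP, a move of 0.4 kcal/mol.

Over 345 counted pairs, made of 238 reactions of this class, the median size of a barrier's move is 3.4 kcal/mol, that of a gap's move 0.2 kcal/mol; 0.7 kcal/mol or less holds for eight of ten gaps; among the 196 pairs with a called gap at B3LYP-D3(BJ)/def2-SVP the order is the same at B3LYP-D3(BJ)/def2-TZVP for 179, the other way round for none and too close to call for 17; the count holds this pair too.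

With a further pair of the class in view, the estimate of the gap at B3LYP-D3(BJ)/def2-TZVP is the gap at B3LYP-D3(BJ)/def2-SVP, to within 0.7 kcal/mol in eight cases of ten; a single barrier is another matter: its median move, 3.4 kcal/mol, is at least twice the gap's, 0.2 kcal/mol; what is counted is how the change of level carries through a pair, not the error of either level.

Worked on this pair: a move of 0.4 kcal/mol, within the 0.7 kcal/mol that eight of ten keep; the pair's order holds: the difluoromethyl member has the lower barrier at B3LYP-D3(BJ)/def2-SVP and at B3LYP-D3(BJ)/def2-TZVP.

How often such an estimate holds was counted on some computed cases of the class; for further cases it may hold less often.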